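`c1[c:6]([C:8](=[O:1])[NH:3][c:7]2n(C)c(c[n:5]2)-c2ccc(cc2)OC)[cH:2]ccc1O`
`n1ccc[c:10](c1C(Nc1nccs1)=O)[NH:12][C:11]([C:13](O)=[O:14])=[O:9]`

A: The bond C8-N3 turns in `c1[c:6]([C:8](=[O:1])[NH:3][c:7]2n(C)c(c[n:5]2)-c2ccc(cc2)OC)[cH:2]ccc1O`, molecule A, and the bond C11-N12 turns in `n1ccc[c:10](c1C(Nc1nccs1)=O)[NH:12][C:11]([C:13](O)=[O:14])=[O:9]`, molecule B.

B: Both geometries and energies were taken from OrbMol v2 (a neural network potential).

A: Each of these bonds joins a carbonyl carbon to a nitrogen that holds a hydrogen and an aromatic ring carbon.

B: The step, each time, is a rotation around the carbon-nitrogen bond in an N-aryl amide.

A: The neighbours differ: C8 carries C6 of a hydroxyphenyl ring and N3 carries C7 of an imidazole ring, whereas C11 carries C13 of a carboxylic acid group and N12 carries C10 of a pyridine ring.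

B: The molecules differ in more than the groups beside the axis.

A: Further out, the imidazole of molecule A bears a methoxyphenyl group and a methyl group on nitrogen, and the pyridine of molecule B bears an amide leading to a thiazole ring.

B: Take molecule A, where O1 is the carbonyl oxygen on C8 and H3 sits on N3. In the first minimum C7 of molecule A stands on the side of O1, and in the second minimum H3 does. The dihedral angle O1-C8-N3-C7 of molecule A goes from about -15° in the first minimum to -59° at the transition state and to about -175° in the second minimum. The dihedral angle O1-C8-N3-H3 of molecule A moves from about -175° through 68° at the transition state to about 10°.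

A: At the saddle point C7 and H3 of molecule A straddle the carbonyl plane and lean toward O1. In the first minimum C8-N3 of molecule A is 1.37 Å, at the saddle point 1.45 Å, in the second minimum 1.38 Å. The sum of the three bond angles at N3 of molecule A reads about 335° at the transition state, against 356° in the first minimum and 359° in the second minimum.

B: C6 belongs to the hydroxyphenyl ring, and that ring swings along. A turn about C8-C6 of molecule A comes with the motion. The twist about C8-C6 (zero when flat) of molecule A goes from about 30° in the first minimum to about 10° in the transition structure and to about 40° in the second minimum. At the transition state C8-C6 of molecule A comes to 1.48 Å; it is 1.50 Å in the first minimum and 1.50 Å in the second minimum.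

A: The measure is gas-phase electronic energy, from the first minimum.

B: The path crosses a 15.0 kcal/mol barrier for molecule A.

A: One starting conformer of each molecule was followed.

B: The end of molecule A lies at 0.2 kcal/mol against the start, which counts as level.

A: Now molecule B, where O9 is the carbonyl oxygen on C11 and H12 sits on N12. The side of O9 of molecule B is held by C10 in the first minimum and by H12 in the second minimum. C11-N12 of molecule B reads 1.42 Å in the transition structure, against 1.36 Å in the first minimum and 1.36 Å in the second minimum.

B: C13 carries O14 as its doubly bonded oxygen, along with a hydroxyl group. At the transition state the distance H12···O14 of molecule B comes to 3.9 Å; it is 2.2 Å in the first minimum and 3.9 Å in the second minimum. C13-C11 of molecule B turns as well on the way.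

A: This path makes a climb of 20.0 kcal/mol to the saddle point for molecule B. The second minimum of molecule B sits 8.0 kcal/mol above the first.

B: The potential was built to copy ωB97M-V in def2-TZVPD.

A: Both paths keep every bond of the drawing.

B: One transition state was computed in each molecule, and others may exist.

A: Set the two saddle points side by side.

B: From molecule A to molecule B the barrier goes up by 5.0 kcal/mol.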